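Study notes, azide plus alkene, read from the drawing. The reaction as drawn: `CS(=O)(=O)[N:9]=[N+:4]=[N-:5].CN(C)C(=O)[CH:6]=[CH2:2]>>CN(C)C(=O)[C@H:6]1[N:9](S(C)(=O)=O)[N:4]=[N:5][CH2:2]1`. On the azide, N9 carries the methanesulfonyl group through its sulfur. N4, the middle atom of the chain, has the formal positive charge, and N5, the terminal atom, has the formal negative charge. On the alkene, C6 carries the dimethylamide group through the carbonyl carbon and keeps one hydrogen. C2 is the unsubstituted methylene end.

As drawn, from left to right, this step is a 1,3-dipolar cycloaddition of an azide to an alkene.

Two bonds form: N9-C6 and N5-C2. As drawn, N9-N4 drops to a single bond, and C6-C2 drops to a single bond as well. The product has a five-membered ring, running N9, N4, N5, C2, C6. In that ring N9 holds on to its sulfonyl group and has C6 as a neighbour, so the sulfonyl group and the dimethylamide group stand on adjacent ring atoms. C6 is also a stereocentre in the drawn product.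

At the transition state the reacting atoms form a ring of five atoms, and the arrangement is s-cis: the oxygen of the carbonyl group on C6 lies on the same side of its bond to C6 as the double bond C6-C2.

Conventions to keep straight: unless something else is named, an energy here is an electronic energy at B3LYP-D3(BJ)/def2-SVP in the gas phase and a barrier is counted from the complex of the two partners. For the bonding numbers, the bond orders are of Wiberg's kind, in the IAO basis.

Where does the transition state lie? The transition state lies at 45% of the stretch of the path in which the bonds change. The atoms to look at there are N9 and C6, then N5 and C2: once 45% of the stretch of the path in which the bonds change lies behind, the electronic energy at B3LYP-D3(BJ)/def2-SVP in the gas phase has come to 18.1 kcal/mol above the complex of the two partners; N9-C6 measures 2.20 Å (bond order 0.29), N5-C2 measures 2.02 Å (0.43).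

How high is the climb to that saddle point? The calculation has a barrier of 18.1 kcal/mol in electronic energy above the complex of the two partners at B3LYP-D3(BJ)/def2-SVP in the gas phase. Beside it stands a barrier of 22.7 kcal/mol in electronic energy above the complex of the two partners at ωB97M-V/def2-TZVP//B3LYP-D3(BJ)/def2-SVP in the gas phase.

How far have the forming bonds got at the saddle point, counted by bond order? The two forming bonds have made 37% of their change in bond order at the transition state, on average: by that measure (under 40% early, over 60% late) it is early; where it lies on the way, in per cent of the stretch, is another measure. For the path as a whole, along the path the bonds change in one stage.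

Back to N9-C6 and N5-C2 at the other edge of the stretch: once 100% of the stretch of the path in which the bonds change lies behind, the electronic energy at B3LYP-D3(BJ)/def2-SVP in the gas phase has come to 8.6 kcal/mol below the complex of the two partners; N9-C6 measures 1.61 Å (bond order 0.87), N5-C2 measures 1.49 Å (0.98).

The point at 100% of that stretch is not the path's end: its energy stands 8.7 kcal/mol above the minimum at the product end of the path. The step comes out with a reaction energy of -17.3 kcal/mol in electronic energy between the minima at the two ends of the path at B3LYP-D3(BJ)/def2-SVP in the gas phase.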